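What the forecaster could see in this case were the structures and the bonds that change, with the level and the medium named; what it could not see was any number from the calculation. The reaction as drawn is `O=[C:5]([O-:8])C[C@@H](c1ccc(cc1)Oc1c2c(ccn1)cccc2)C#CC.C[CH2:3][Br:2]>>O=[C:5]([O:8][CH2:3]C)C[C@@H](c1ccc(Oc2nccc3c2cccc3)cc1)C#CC.[Br-:2]`. The change drawn is a halide displacement at carbon by a carboxylate. The carboxylate oxygen O8 is bonded to C5, and C3 of bromoethane carries Br2. In the product O8 is bonded to both C5 and C3, and Br2 stands alone as bromide. As drawn, O8-C3 forms and C3-Br2 breaks.

The forecaster reasoned that charge shared over two oxygens would make the carboxylate a moderate nucleophile. It expected the remote alkyne, aryl ether and isoquinoline groups to have little direct electronic effect. The forecaster assumed that the anion would stay bound to the polarised ethyl hydrogens. It reasoned that this binding would work against the reaction because charge would have to move from a compact oxygen centre onto the departing bromide. The forecaster thought the methyl group on C3 would raise the barrier somewhat beyond that of a methyl halide. Bromide should be a much weaker base than carboxylate, so the forecaster expected a clearly exothermic step. The forecaster pictured a somewhat early transition state with the forming bond long and the bond to bromine stretched. The forecaster concluded with one figure for the barrier and one length for each changing bond.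

Behind the energies and geometries stands OrbMol v2, which is a neural network potential. Numbers mean gas-phase electronic energy, counted from the complex of both partners, except where stated.

Consider the bond to bromine. The reactants have C3-Br2 measuring 1.99 Å at the path's reactant end, and the saddle point has C3-Br2 at 2.47 Å in the transition state. The guess of 2.38 Å for C3-Br2 lay 0.09 Å too short.

On the oxygen side, the product shows O8-C3 at 1.46 Å at the product end, and the saddle point shows O8-C3 at 2.10 Å at the saddle. The guess of 2.02 Å for O8-C3 was 0.08 Å too short.

The same structure can be described by its bonding as well as its distances. GFN2-xTB provided charges and Wiberg bond orders. The calculation assigns O8-C3 with a bond order of 0.29 at the transition state and C3-Br2 with a bond order of 0.53. Within the carboxylate, the computed structure has C5-O8 with a bond order of 1.39. The geometry around C3 has O8-C3-Br2 at 166° in the transition structure. Between the two partners, the substrate has given up charge at the transition state, and the bromoethane has taken up charge at the saddle point.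

What remains is the height of the step, for which the computation returns a barrier of 14.4 kcal/mol. The blind forecast of 18.0 kcal/mol for the barrier lay 3.6 kcal/mol too high. The path was traced from one initial conformer. The potential stands in for ωB97M-V in def2-TZVPD.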